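The forecaster had only the two drawn structures, the list of bonds that change, and the method and medium that were to be used. It had no energy, no distance and no picture of the saddle point. The starting material is `C=C=[C:7](C)/[C:2](=[CH:1]\O)[NH2:9]`. C2 carries the amino group N9 and the allenyl carbon C7, which also bears a methyl group. C1, its partner in the double bond, carries the hydroxy group and one hydrogen. In the product, `C=C=[C:7](C)[CH:1](O)[C-:2]=[NH2+:9]`, C7 has moved over to the neighbouring carbon. C7-C1 forms. C2-C7 breaks. The oxygen keeps its hydrogen and N9 keeps both of its hydrogens. As drawn, C2 ends with a negative formal charge next to a positively charged N9.

From these drawings the forecaster reasoned that the charge-separated product should lie well above the neutral, conjugated starting material. It pictured the migrating carbon bridging C2 and C1 in a small ring on its way across. The forecaster thought that the hydroxy and amino groups push electrons into the double bond, so that C1 would not be an inviting place for an incoming carbon. With that and a costly product, the forecaster expected a tall barrier. The forecaster argued that a high-lying product should give a saddle point that looks like the product. The breaking bond would then be largely gone and the forming bond substantially made. Both distances were expected in the bridging range, and the forming bond was expected to be the slightly shorter one.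

Now to the optimised saddle point, geometry to begin with. Three of the four labelled atoms, C7, C1 and C2, make up the ring there, and N9 sits outside it. For the new bond, the structure shows C7-C1 at 1.79 Å at the transition state. On this distance: the forecast of 1.85 Å for C7-C1 was 0.06 Å too long, which counts as a hit. The old bond is the next thing to look at, and the same structure has C2-C7 at 1.60 Å. The forecast of 2.00 Å for C2-C7 was 0.40 Å too long. For reference, the starting material has C2-C7 at 1.48 Å at the reactant end of the path, and the finished product has C7-C1 at 1.53 Å at the product end of the path.

How far has each bond come by then? One convention is needed here: bond orders are Wiberg bond orders in the IAO basis and charges are IAO charges, at B3LYP-D3(BJ)/def2-SVP. By that count, C7-C1 has made 56% of its change in bond order at the transition state, and C2-C7 has made 30% of its change in bond order. Pooled, on average the two forming and breaking bonds stand at 43% of their change in bond order. As to where the saddle point lies along the way, the blind forecast that the transition state would be late does not hold: the saddle point is central. The motion across the top is a vibration with a single imaginary frequency of 350i cm-1, and within it C7-C1 makes up 78% of the stretching of the two forming and breaking bonds in the imaginary mode.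

What remains is the height of the climb. A note on the energies: what follows is electronic energy at ωB97M-V/def2-TZVP on geometries from B3LYP-D3(BJ)/def2-SVP in the gas phase wherever nothing else is named, with each barrier counted from the minimum at the reactant end of the path. The product end of the path comes out with a reaction energy of 30.8 kcal/mol in electronic energy between the minima at the two ends of the path at ωB97M-V/def2-TZVP//B3LYP-D3(BJ)/def2-SVP in the gas phase. For the migration itself the calculation finds a barrier in electronic energy above the minimum at the reactant end of the path at ωB97M-V/def2-TZVP//B3LYP-D3(BJ)/def2-SVP in the gas phase that comes to 63.1 kcal/mol. Set against that figure, the blind forecast of 45.0 kcal/mol for the barrier in electronic energy above the minimum at the reactant end of the path at ωB97M-V/def2-TZVP//B3LYP-D3(BJ)/def2-SVP in the gas phase was 18.1 kcal/mol too low.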